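Start with what the drawing shows. In `CC/[CH:2]=[N+:7](/C)[O-:9]`, C2 carries an ethyl group and a hydrogen and is double-bonded to N7. N7 carries a methyl group and O9, with the formal positive charge on N7 and the formal negative charge on O9. In `CS(=O)(=O)/[CH:1]=[CH:5]/C`, the double bond runs between C1 and C5: C1 carries the methylsulfonyl group, and C5 carries a methyl group.

The reaction as drawn is `CC/[CH:2]=[N+:7](/C)[O-:9].CS(=O)(=O)/[CH:1]=[CH:5]/C>>CC[C@H:2]1[N:7](C)[O:9][C@@H:1](S(C)(=O)=O)[C@@H:5]1C`. The step drawn here, read from left to right, is a 1,3-dipolar cycloaddition of a nitrone to an alkene.

Two bonds form, C2-C5 and O9-C1. C2, the ethyl-bearing carbon, is joined to C5, the methyl-bearing carbon, and O9 is joined to C1, the carbon with the sulfonyl group. The atoms C2, N7, O9, C1 and C5 make up a five-membered ring. C2-N7 drops to a single bond, and C5-C1 drops to a single bond. The formal charges on N7 and O9 are absent from the drawn ring, and the drawing marks three stereocentres, at C2, C1 and C5. On this path the transition state is exo, with the methylsulfonyl group as the reference.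

Energies and bond orders come in from here on, and each needs its convention. Unless something else is named, an energy here is an electronic energy at B3LYP-D3(BJ)/def2-SVP in the gas phase and a barrier is counted from the complex of the two partners. Bond orders are Wiberg bond orders in the IAO basis.

What separates C2 from C5, and O9 from C1, near the start of the stretch in which these bonds change? At 4% of the stretch of the path in which the bonds change, the electronic energy at B3LYP-D3(BJ)/def2-SVP in the gas phase is 6.1 kcal/mol above the complex of the two partners, with C2-C5 at 2.68 Å (bond order 0.06), O9-C1 at 2.56 Å (0.06).

How high is the pass that this pair of partners has to cross? The climb comes out as a barrier of 16.0 kcal/mol at B3LYP-D3(BJ)/def2-SVP in the gas phase, in electronic energy, above the complex of the two partners. Beside it stands a barrier of 19.7 kcal/mol at ωB97M-V/def2-TZVP//B3LYP-D3(BJ)/def2-SVP in the gas phase, in electronic energy, above the complex of the two partners.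

Where on the stretch does the transition state lie? 51% of the stretch of the path in which the bonds change lies before the transition state.

And how is the transition state placed when the measure is the bond changes themselves? Judged by how far the bond changes have come at the transition state, 41% on average (under 40% early, over 60% late), the transition state is central; the per cent of the stretch says where it lies on the way, which is another measure. Along the path the bonds change in one stage.

Now look again at the two new links, C2-C5 and O9-C1, on the far side of the pass. What distances and bond orders do they have near the close of the stretch? At 97% of the stretch of the path in which the bonds change, the electronic energy at B3LYP-D3(BJ)/def2-SVP in the gas phase is 9.2 kcal/mol below the complex of the two partners, with C2-C5 at 1.60 Å (bond order 0.93), O9-C1 at 1.59 Å (0.87).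

The path goes on beyond the point at 97% of that stretch: the energy there is still 10.2 kcal/mol above the minimum at the product end of the path. The calculation gives a reaction energy of -19.4 kcal/mol at B3LYP-D3(BJ)/def2-SVP in the gas phase, in electronic energy, between the minima at the two ends of the path.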